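Look at the whole structure first: `c1cc[n:7][c:3]([C:6](=[O:4])[N:2]2[CH2:1]C([CH2:5]2)Oc2cc(N3C(c4cc(ccc4C3=O)Cl)(C)C)cnc2)c1Cl`. Begin at the isoindolinone end, a benzene ring fused to a lactam. The benzene ring carries a chlorine, and the ring carbon beside the lactam nitrogen carries a pair of methyl groups. That nitrogen sits in a lactam with its own carbonyl, and it holds a pyridine ring. Both energies and geometries were produced by a neural network potential, OrbMol v2. Walk on along that pyridine and you meet an ether oxygen, which leads into an azetidine ring. From the ring carbon that holds the oxygen, step to C1 and on to N2; C5 then carries you back. N2 is acylated: it is bonded to the carbonyl carbon C6, and C6 holds O4 and the pyridine carbon C3. Beside C3 lie the ring nitrogen N7 and a carbon bearing a chlorine. Here, at the end of the walk, is the moving part. What does it do? The motion is a turn around the bond from carbon to nitrogen in a tertiary amide. Which atoms change places as it goes? C1 and C5 trade places: C1 is on the side of O4 in the form it leaves, C5 in the form it reaches.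

The drawing leaves several questions open, and you can take them in turn. What happens to the bond that turns? C6-N2 is 1.35 Å in the form it leaves, 1.43 Å at the saddle point and 1.35 Å in the form it reaches. What does N2 do along the way? The sum of the three bond angles at N2 is 355° in the form it leaves, about 320° at the transition state and 354° in the form it reaches. And the carbonyl on the other side of that bond? C6-O4 moves from 1.22 Å through 1.20 Å at the saddle to 1.22 Å. Where do the azetidine carbons stand on the way over? At the transition state C1 and C5 straddle the carbonyl plane and lean toward O4. Now follow each of them by its torsion. At the saddle point the torsion O4-C6-N2-C1 comes to 54°; it is about 15° in the form it leaves and about 160° in the form it reaches. At the transition state the dihedral angle O4-C6-N2-C5 comes to -48°; it is about 160° in the form it leaves and about 15° in the form it reaches. Does the chlorinated pyridine ring stay put through all this? A turn about C6-C3 comes with the motion. The twist about C6-C3 (zero when flat) reads about 70° at the saddle point, against about 45° in the form it leaves and about 80° in the form it reaches. OrbMol v2 imitates ωB97M-V in def2-TZVPD. With the shapes in hand, you can turn to the energies. Barriers start from the starting form, as gas-phase electronic energy. From there the molecule makes a climb of 16.8 kcal/mol to the saddle point. The barrier belongs to a single initial conformer. How do the two ends compare? The end lies at 0.4 kcal/mol against the start, which counts as level. C1 and C5 are alike in the drawing, so any gap between the ends comes from the shape of the rest. Only one of the two paths over the top was calculated.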